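Look at the groups around the reacting atoms in `C[SiH:3](C)[O:1]/[CH:7]=[CH:4]\[C:2](c1ccncc1)=[O:5]>>C[SiH:3](C)[O:5]/[C:2](c1ccncc1)=[CH:4]\[CH:7]=[O:1]`. On the left, O1 carries Si3, and that silicon bears two methyl groups and a hydrogen. O1 sits on C7, C7 is double-bonded to C4, and C4 is joined to C2. C2 carries a pyridyl ring and the carbonyl oxygen O5. On the right, the silicon sits on O5.

The step drawn here, read from left to right, is a 1,5-shift of a silyl group between the two oxygens of a silyl enol ether of a 1,3-dicarbonyl compound.

Which bonds must change? O5-Si3 forms and O1-Si3 breaks. C7-O1 rises to a double bond and C2-C4 rises to a double bond. O5-C2 drops to a single bond and C4-C7 drops to a single bond.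

Now, what would you expect from the structures alone? The forecaster reasoned that the Z geometry would keep both oxygens on the same side of the chain. It thought that silicon would expand its coordination readily and bind both oxygens at once. The forecaster judged that the small groups on silicon would put up slight resistance. The forecaster concluded that the shift would be a fast one.

And the balance between the two sides? The forecaster reasoned that a conjugated aryl ketone carbonyl would be more stabilized than an aldehyde carbonyl. It argued that the pyridyl ring on C2 would partly offset this loss with a more extended alkene. The forecaster expected the product to lie above the reactant.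

Now you bring in the calculation. The level is ωB97M-V/def2-TZVP//B3LYP-D3(BJ)/def2-SVP in the gas phase and the energies are given in electronic energy, unless something else is named; a barrier is counted from the reactant at its lowest located minimum.

How high is the saddle point? The calculation arrives at a barrier in electronic energy above the reactant at its lowest located minimum at ωB97M-V/def2-TZVP//B3LYP-D3(BJ)/def2-SVP in the gas phase that comes to 7.9 kcal/mol. The blind forecast of 19.0 kcal/mol for the barrier in electronic energy above the reactant at its lowest located minimum at ωB97M-V/def2-TZVP//B3LYP-D3(BJ)/def2-SVP in the gas phase lies 11.1 kcal/mol over the calculated value.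

From where do you start the count? You can also start at the minimum that the path itself reaches on the reactant side, and that count yields a barrier in electronic energy above the minimum at the reactant end of the path at ωB97M-V/def2-TZVP//B3LYP-D3(BJ)/def2-SVP in the gas phase that comes to 7.9 kcal/mol.

What do other methods make of the same structures? On the geometries optimised at B3LYP-D3(BJ)/def2-SVP, the saddle point's and those of the minima on both sides, the barrier in electronic energy above the reactant at its lowest located minimum in the gas phase comes to 7.8 kcal/mol at B3LYP-D3(BJ)/def2-SVP, 7.8 kcal/mol at B3LYP/6-31G(d), 9.3 kcal/mol at M06-2X/def2-TZVP, 6.5 kcal/mol at PBE0-D3(BJ)/def2-SVP and 7.9 kcal/mol at ωB97M-V/def2-TZVP.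

Now take the shifts one at a time. Set against B3LYP-D3(BJ)/def2-SVP, B3LYP/6-31G(d)//B3LYP-D3(BJ)/def2-SVP moves the barrier, counted from the reactant at its lowest located minimum, by 0.0 kcal/mol, which counts as about the same, both in electronic energy in the gas phase. Next, set against B3LYP-D3(BJ)/def2-SVP, M06-2X/def2-TZVP//B3LYP-D3(BJ)/def2-SVP raises the barrier, counted from the reactant at its lowest located minimum, by 1.5 kcal/mol, both in electronic energy in the gas phase. And then, set against B3LYP-D3(BJ)/def2-SVP, PBE0-D3(BJ)/def2-SVP//B3LYP-D3(BJ)/def2-SVP lowers the barrier, counted from the reactant at its lowest located minimum, by 1.3 kcal/mol, both in electronic energy in the gas phase.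

What if you surround the molecule with a continuum? Four models are on hand. Going from the gas phase to a conductor-like polarizable continuum model of toluene at B3LYP-D3(BJ)/def2-SVP, in electronic energy, moves the barrier, counted from the reactant at its lowest located minimum, by 0.3 kcal/mol, which counts as about the same. Alongside it, going from the gas phase to the SMD (solvation model based on density) continuum model of toluene at B3LYP-D3(BJ)/def2-SVP, in electronic energy, moves the barrier, counted from the reactant at its lowest located minimum, by 0.3 kcal/mol, which counts as about the same. For the other solvent, going from the gas phase to a conductor-like polarizable continuum model of acetonitrile at B3LYP-D3(BJ)/def2-SVP, in electronic energy, moves the barrier, counted from the reactant at its lowest located minimum, by 0.5 kcal/mol, which counts as about the same. Its companion entry is this: going from the gas phase to the SMD (solvation model based on density) continuum model of acetonitrile at B3LYP-D3(BJ)/def2-SVP, in electronic energy, moves the barrier, counted from the reactant at its lowest located minimum, by 0.7 kcal/mol, which counts as about the same.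

Where does the step lead? The path ends with a 0.7 kcal/mol reaction energy in electronic energy between the minima at the two ends of the path at ωB97M-V/def2-TZVP//B3LYP-D3(BJ)/def2-SVP in the gas phase. It also carries a 0.1 kcal/mol reaction energy in electronic energy between the minima at the two ends of the path at B3LYP-D3(BJ)/def2-SVP in the gas phase. The two sides show a 0.7 kcal/mol reaction energy in electronic energy between the separate, relaxed molecules of the two sides at ωB97M-V/def2-TZVP//B3LYP-D3(BJ)/def2-SVP in the gas phase. The blind forecast of 3.0 kcal/mol for the reaction energy in electronic energy between the separate, relaxed molecules of the two sides at ωB97M-V/def2-TZVP//B3LYP-D3(BJ)/def2-SVP in the gas phase lies 2.3 kcal/mol over the calculated value.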